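`CCC(=O)[C:8]1=[CH:6][CH2:5][C:7](=[O:2])[C@H:4]1C`

In the reactant, the carbonyl carbon C7 is bonded to C5, a methylene carbon, and to C4, which carries a methyl group and one hydrogen; C4 is attached to C8, which carries a propanoyl group. The reaction as drawn is `CCC(=O)[C:8]1=[CH:6][CH2:5][C:7](=[O:2])[C@H:4]1C>>CCC(=O)/[C:8]([CH:6]=[CH2:5])=[CH:4]/C.[C-:7]#[O+:2]`. The step drawn here, read from left to right, is a cheletropic loss of carbon monoxide from a cyclic ketone to a diene. The reactant, `CCC(=O)[C:8]1=[CH:6][CH2:5][C:7](=[O:2])[C@H:4]1C`, is a five-membered ring ketone with one double bond in the ring. That double bond lies between C6 and C8, and C6 carries one hydrogen. The product side holds two molecules: the open-chain diene `[CH2:5]=[CH:6]/[C:8](=[CH:4]\C)C(=O)CC` and carbon monoxide, `[C-:7]#[O+:2]`. Two bonds break, C5-C7 and C4-C7, and both of them belong to C7, which departs from the ring with O2. The new double bonds lie between atoms that are already joined in the reactant: C5-C6 rises to a double bond and C8-C4 rises to a double bond, while C6-C8 drops to a single bond. C7-O2, drawn double in the ketone, is drawn triple in carbon monoxide, with a formal negative charge on C7 and a formal positive charge on O2. The four diene carbons run C5, C6, C8, C4, with C5 as the methylene end, the propanoyl group on the inner carbon C8 and the methyl group on the terminal carbon C4. C4, a stereocentre in the reactant, is drawn in the product with its methyl group on the side of the new double bond opposite the propanoyl group. Energies, geometries and harmonic frequencies alike come from B3LYP-D3(BJ)/def2-SVP, gas phase; both reaction energies are taken between the separate, relaxed molecules of the two sides, the reactant side's energy being taken off the product side's; throughout this class one molecule becomes two; each species counts as an ideal gas at 1 atm, 298.15 K. The correction of this step is -15.1 kcal/mol: its reaction energy is 32.4 kcal/mol in electronic energy and 17.3 kcal/mol in free energy. By itself the entropy term is -12.4 kcal/mol: each of the two products has translation and rotation of its own, where the one reactant had a single share; the remaining -2.7 kcal/mol of the correction comes from zero-point energy and thermal enthalpy. Over 8,144 computed steps of every class in which one molecule becomes two (up to 24 non-hydrogen atoms), the middle one of the corrections is -15.1 kcal/mol; four in five stay between -17.1 kcal/mol and -13.3 kcal/mol; for a step whose class is not counted, that gives: electronic reaction energy less 15.1 kcal/mol, margin 2.0 kcal/mol. The margin is too narrow for some kinds of splitting, though, which take off about 18 kcal/mol. In this class by itself 454 steps are counted: a median correction of -14.8 kcal/mol, with four in five from -15.3 kcal/mol to -14.1 kcal/mol; this step's own correction lies inside that range. The class's rule gives a further step's reaction energy in free energy as its electronic reaction energy less 14.8 kcal/mol, give or take 0.7 kcal/mol, as far as that range reaches from the median; such a margin covers the correction alone and says nothing of how accurate either reaction energy is. For this step the coarser estimate, 17.3 kcal/mol, meets the computed value to the tenth. Worked with the class's median, 32.4 kcal/mol less 14.8 kcal/mol comes to 17.6 kcal/mol, 0.3 kcal/mol from the computed 17.3 kcal/mol, inside the class's margin of 0.7 kcal/mol; the nearer estimate is the coarser one. This step's electronic reaction energy is better taken from ωB97M-V/def2-TZVP, which on the same geometries gives +27.3 kcal/mol.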